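Which bonds have to be made and broken in `C[C:6](=[S:1])[O:3][c:8]1ccc(-c2c(F)c(F)c(F)c(F)c2F)cc1>>C[C:6]([S:1][c:8]1ccc(-c2c(F)c(F)c(F)c(F)c2F)cc1)=[O:3]`? As drawn, from left to right, this step is a 1,3 shift of an aryl group from oxygen to sulfur in O-aryl thiono compounds. You can read the answer off the labels: C8-S1 forms, and C8-O3 breaks. What are you looking at on the left? The reactant is an aryl thiono ester. C6 is the thiocarbonyl carbon, and it carries a methyl group, a double bond to S1 and a single bond to O3. O3 is joined to C8, a carbon of a benzene ring. What else does that ring carry? The two ortho carbons beside C8 each bear a hydrogen, and the para carbon bears a pentafluorophenyl group, a second six-membered ring with fluorine on all five of its free carbons. C8 itself has no hydrogen, and its three bonds in the drawing go to O3 and to its two ring neighbours. Which bonds at C6 have to change as well? O3-C6 rises to a double bond, and C6-S1 drops to a single bond. What is new on the right? The product is a thioester: S1 now bridges C6 and C8, C8 bears sulfur in place of oxygen, and O3 is a carbonyl oxygen bonded to C6 alone. Barriers from the reactant at its lowest located minimum, in electronic energy, in the gas phase, on geometries optimised at B3LYP-D3(BJ)/def2-SVP. -0.4 kcal/mol: by so much this step's barrier moves from B3LYP/def2-SVP, 41.2 kcal/mol, to B3LYP-D3(BJ)/def2-SVP, 40.8 kcal/mol. In its class 253 steps are computed alike, median move -0.2 kcal/mol; between -0.5 kcal/mol and +0.3 kcal/mol fall eight of ten moves: this step lies inside that span. The class's median move is small, -0.2 kcal/mol, so it is the allowance that counts; the barrier at B3LYP-D3(BJ)/def2-SVP of a next step computed alike is estimated by its barrier at B3LYP/def2-SVP with the class's median added, give or take 0.5 kcal/mol: in the class itself that held for eight of ten or more of the steps. Left as it stands, this step's 41.2 kcal/mol at B3LYP/def2-SVP lies 0.4 kcal/mol from its barrier at B3LYP-D3(BJ)/def2-SVP; counting the median in, the sum is 41.0 kcal/mol, the distance 0.2 kcal/mol: within the allowance. This step is one of the 253 steps counted.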